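The groups beside the moving bond are where your question starts, the question of what each pair of rings pays to pass through one plane. In `c12nc[n:7][c:9]([c:2]1[nH:6]c(=O)n2-c1c(cc(F)cc1)F)-[c:1]1[cH:8]ccc[c:3]1[Cl:5]`, molecule A, C9 sits in a pyrimidine ring fused to a ring holding a carbonyl group, and C1 sits in a benzene ring. In `n1[n:10][c:18]([n:12]2[N:14]=C(Nc3c(Cl)c(ccc3)Cl)CSc21)-[c:15]1[cH:13]c(F)c(Cl)c[c:17]1[Cl:16]`, molecule B, C18 sits in a triazole ring fused to a ring holding a sulfur atom, and C15 sits in a benzene ring that also carries fluorine and chlorine further out. The step, each time, is a turn around the bond linking two aromatic rings, by way of the flat form. Alike, then: each axis joins a halogenated benzene ring to a fused ring system rich in nitrogen. Different: a pyrimidine end in one drawing and a triazole end in the other, and you can count the ring sizes yourself. OrbMol v2 (a neural network potential) provided energies and geometries. Start with molecule A and walk round its axis. Next to the axis of molecule A, N7 is bare, C2 belongs to a fused ring, C8 bears a hydrogen and C3 bears a chlorine. In the flat form of molecule A C2 lines up with C8, and N7 with C3. Now follow the turn itself. The twist of one ring against the other of molecule A is about 60° in the form it leaves, 1° in the transition structure and about 60° in the form it reaches. The torsion C2-C9-C1-C3 of molecule A is -179° at the transition state. Each edge of the ring pair has its own contact to watch. On the edge where C2 of molecule A faces C8, the closest contact at the saddle point is H6···H8 at 1.74 Å. Where N7 of molecule A passes C3, the nearest approach is N7···Cl5 at 2.85 Å. The bond and the angle beside it complete the geometry. At the transition state C9-C1 of molecule A comes to 1.49 Å; it is 1.48 Å in the form it leaves and 1.48 Å in the form it reaches. At the saddle point the angle N7-C9-C1 of molecule A comes to 117°; it is 119° in the form it leaves and 120° in the form it reaches. Now the energy. Gas-phase electronic energy is meant, counted from the starting minimum. The turn costs a climb of 8.8 kcal/mol to the saddle point for molecule A. A single starting conformer stands behind each barrier. The end of molecule A lies at 0.1 kcal/mol against the start, which counts as level. Before we move on, a word on the numbers. The potential mimics ωB97M-V in def2-TZVPD. Molecule B gets the same walk round its axis. Of the four atoms beside the axis of molecule B, C17 bears a chlorine, C13 bears a hydrogen, N12 belongs to a fused ring and N10 is bare. In the flat form of molecule B N12 lines up with C13, and N10 with C17. The twist about C18-C15 of molecule B moves from about 70° through 3° at the saddle to about 55°. At the transition state the dihedral angle N12-C18-C15-C17 of molecule B comes to 176°. Again, watch both edges. Where N12 of molecule B passes C13, N14···H13 closes to 2.12 Å at the transition state. Where N10 of molecule B passes C17, N10···Cl16 closes to 2.90 Å at the saddle point. Then come the bond and its neighbouring angle. C18-C15 of molecule B moves from 1.47 Å through 1.48 Å at the saddle point to 1.47 Å. In the form it leaves the angle N10-C18-C15 of molecule B is 128°, at the saddle point 126°, in the form it reaches 128°. A single way over the top was computed per molecule, and more may exist. Here the turn takes a 3.7 kcal/mol barrier for molecule B. The end of molecule B lies at 0.3 kcal/mol against the start, which counts as level. The barrier of molecule A is 5.1 kcal/mol higher than that of molecule B. Set the drawings side by side again: the rings at each axis and the fused partners behind them both differ. These are different molecules, so a gap in barrier need not come from the axis alone.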